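The bonds to be made and broken can be read from the labelled reaction: `O=[C:8]=[CH:6]/[CH:4]=[CH:5]\[CH:7]=[CH:9]\OC(F)(F)F>>O=[C:8]1[CH:6]=[CH:4][CH:5]=[CH:7][C@H:9]1OC(F)(F)F`. As drawn, from left to right, this step is a six-electron ring closure of a dienylketene to a cyclohexa-2,4-dienone. C8-C9 is the one new bond, and it closes the ring; the drawing shows no bond lost outright. C8-C6 drops to a single bond, C4-C5 drops to a single bond, and C7-C9 drops to a single bond. C6-C4 rises to a double bond, and C5-C7 rises to a double bond. The molecule on the left is an open chain of six carbons, running C8, C6, C4, C5, C7, C9. C8 is the central carbon of the ketene, doubly bonded to its oxygen and to C6. The other end of the chain, C9, carries one hydrogen and, through oxygen, the trifluoromethoxy group. Across the C4-C5 double bond, C6 and C7 are drawn cis; across the C7-C9 double bond, the oxygen on C9 is drawn trans to C5. The molecule on the right is a six-membered carbocycle with a ketone at C8. Its neighbouring ring atom C9 now bears four different partners, namely hydrogen, oxygen, C7 and C8, and is drawn as a single stereocentre. Each reaction energy is taken between the minima at the two ends of the path; the energies are electronic, in the gas phase; both levels are run on one set of geometries, from B3LYP-D3(BJ)/def2-SVP. From B3LYP-D3(BJ)/def2-SVP to B3LYP-D3(BJ)/def2-TZVP this step's reaction energy goes from -23.4 kcal/mol to -20.4 kcal/mol; that is a shift of +3.0 kcal/mol. Over 67 counted steps of this class, the shift has a median of +2.7 kcal/mol, eight of ten from +2.2 kcal/mol to +3.1 kcal/mol; among those counted, this step lies inside that span. As to a further step of the class, the reaction energy at B3LYP-D3(BJ)/def2-TZVP is estimated as the one at B3LYP-D3(BJ)/def2-SVP plus 2.7 kcal/mol, usually to within 0.5 kcal/mol (how far that span reaches from its median); it is the shift's spread that the margin measures: how near either level comes to the true value is another matter. For this step the rule yields -23.4 kcal/mol plus 2.7 kcal/mol, that is -20.7 kcal/mol; at B3LYP-D3(BJ)/def2-TZVP the calculation gives -20.4 kcal/mol; the two values lie 0.3 kcal/mol apart, inside the margin.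

How often such an estimate holds was counted on some computed cases of the class; for further cases it may hold less often.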